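`CO[C:1]1=[C:9](C(F)(F)F)[CH2:6][C:3](=O)[O:8][CH2:5]1`

A methoxy group sits on C1 and a trifluoromethyl group on C9, the two carbons of the ring double bond, in the step `CO[C:1]1=[C:9](C(F)(F)F)[CH2:6][C:3](=O)[O:8][CH2:5]1>>CO[C:1]([C:9](C(F)(F)F)=[CH2:6])=[CH2:5].O=[C:3]=[O:8]`. Beside C9 stands the methylene C6, which links it to the carbonyl carbon C3. Beside C1 stands the methylene C5, which links it to the ring oxygen O8, and O8 closes the ring on C3. The ring as drawn has six atoms.

Which bonds must change to reach the two products? C6-C3 breaks and C5-O8 breaks. C6-C9 rises to a double bond, C1-C5 rises to a double bond and O8-C3 rises to a double bond, while C9-C1 drops to a single bond. C3 leaves with both its oxygens as carbon dioxide, and the methoxy and trifluoromethyl groups stay on the diene. As drawn, from left to right, this step is a retro-hetero-Diels-Alder loss of carbon dioxide from a 3,6-dihydro-2-pyranone to a diene.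

The saddle point and the minima on both sides were optimised at B3LYP-D3(BJ)/def2-SVP; every other level here is a single point on those geometries. How high is the barrier at each level, where do the two sides lie, and how large is each shift against the level of the geometry? The level is B3LYP-D3(BJ)/def2-SVP in the gas phase and the energies are given in electronic energy, unless something else is named; a barrier is counted from the reactant at its lowest located minimum.

For the saddle point as optimised, the calculation finds a barrier in electronic energy above the reactant at its lowest located minimum at B3LYP-D3(BJ)/def2-SVP in the gas phase that comes to 43.0 kcal/mol.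

What does a second basis set give on the same structures, with the functional kept? This single point yields a barrier in electronic energy above the reactant at its lowest located minimum at B3LYP-D3(BJ)/6-31G(d)//B3LYP-D3(BJ)/def2-SVP in the gas phase that comes to 41.7 kcal/mol.

And another functional, with the basis set kept? Here the saddle point carries a barrier in electronic energy above the reactant at its lowest located minimum at ωB97X-D/def2-SVP//B3LYP-D3(BJ)/def2-SVP in the gas phase that comes to 51.4 kcal/mol.

Where do the separated products lie against the ring? Set against it, the diene and carbon dioxide come out with a reaction energy of -3.2 kcal/mol in electronic energy between the separate, relaxed molecules of the two sides at B3LYP-D3(BJ)/def2-SVP in the gas phase. The next single point has a reaction energy of -2.4 kcal/mol in electronic energy between the separate, relaxed molecules of the two sides at B3LYP-D3(BJ)/6-31G(d)//B3LYP-D3(BJ)/def2-SVP in the gas phase. The remaining single point brings a reaction energy of 0.7 kcal/mol in electronic energy between the separate, relaxed molecules of the two sides at ωB97X-D/def2-SVP//B3LYP-D3(BJ)/def2-SVP in the gas phase.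

Now the shifts against the level of the geometry, in the same order. Going from B3LYP-D3(BJ)/def2-SVP to B3LYP-D3(BJ)/6-31G(d)//B3LYP-D3(BJ)/def2-SVP, in electronic energy in the gas phase, lowers the barrier, counted from the reactant at its lowest located minimum, by 1.4 kcal/mol. Going from B3LYP-D3(BJ)/def2-SVP to ωB97X-D/def2-SVP//B3LYP-D3(BJ)/def2-SVP, in electronic energy in the gas phase, raises the barrier, counted from the reactant at its lowest located minimum, by 8.4 kcal/mol. Outside that comparison, ωB97M-V/def2-TZVP, which benchmarks usually find more accurate, gives this step a barrier of 49.7 kcal/mol and a reaction energy of -4.3 kcal/mol on the same geometries. In electronic energy the step is therefore downhill, not uphill.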